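`Cl[B:5](Cl)[CH2:1]/[CH:2]=[CH:6]/Br`

Two chlorines and a methylene carbon, C1, sit on the boron atom B5 of the reactant. C1 is joined to C2, and C2 is joined by a double bond to C6, which bears the bromine and one hydrogen. The step as drawn is `Cl[B:5](Cl)[CH2:1]/[CH:2]=[CH:6]/Br>>Cl[B:5](Cl)[C@H:6](Br)[CH:2]=[CH2:1]`.

As drawn, from left to right, this step is a 1,3-borotropic shift of an allylboron compound.

Which bonds must change? B5-C6 forms and B5-C1 breaks. C1-C2 rises to a double bond, and C2-C6 drops to a single bond. The boron atom thus passes from one end of the three-carbon chain to the other. Both ends of the step hold a boron atom with two chlorines and one carbon. In the product, C6 carries four different groups: boron, bromine, hydrogen and the vinyl group made of C2 and C1.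

The structures leave several questions open. How high is the saddle point between these two structures? From which minimum is its height counted? How does the number vary with the level of theory? And where does the step end, in energy, relative to its start?

The height comes first. For this, here the level is ωB97M-V/def2-TZVP//B3LYP-D3(BJ)/def2-SVP in the gas phase, energies are told in electronic energy and a barrier is measured from the reactant at its lowest located minimum, save where something else is named. The calculation arrives at a barrier of 25.0 kcal/mol in electronic energy above the reactant at its lowest located minimum at ωB97M-V/def2-TZVP//B3LYP-D3(BJ)/def2-SVP in the gas phase.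

Is the minimum at the reactant end of the path a starting point of its own? The same saddle point has a barrier of 24.6 kcal/mol in electronic energy above the minimum at the reactant end of the path at ωB97M-V/def2-TZVP//B3LYP-D3(BJ)/def2-SVP in the gas phase.

What do other levels make of the same structures? On the geometries optimised at B3LYP-D3(BJ)/def2-SVP, the saddle point's and those of the minima on both sides, the barrier in electronic energy above the reactant at its lowest located minimum in the gas phase comes to 27.7 kcal/mol at B3LYP-D3(BJ)/def2-SVP, 29.1 kcal/mol at B3LYP-D3(BJ)/def2-TZVP, 23.5 kcal/mol at M06-2X/def2-TZVP, 22.5 kcal/mol at PBE0-D3(BJ)/def2-SVP and 25.0 kcal/mol at ωB97M-V/def2-TZVP.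

Each of these can be set against the level of the geometries. One comparison keeps the functional: going from B3LYP-D3(BJ)/def2-SVP to B3LYP-D3(BJ)/def2-TZVP//B3LYP-D3(BJ)/def2-SVP, in electronic energy in the gas phase, raises the barrier, counted from the reactant at its lowest located minimum, by 1.4 kcal/mol. A second replaces both functional and basis set: going from B3LYP-D3(BJ)/def2-SVP to M06-2X/def2-TZVP//B3LYP-D3(BJ)/def2-SVP, in electronic energy in the gas phase, lowers the barrier, counted from the reactant at its lowest located minimum, by 4.2 kcal/mol. A third keeps the basis set: going from B3LYP-D3(BJ)/def2-SVP to PBE0-D3(BJ)/def2-SVP//B3LYP-D3(BJ)/def2-SVP, in electronic energy in the gas phase, lowers the barrier, counted from the reactant at its lowest located minimum, by 5.2 kcal/mol.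

Where does the step lead?

The step shows a -0.9 kcal/mol reaction energy in electronic energy between the minima at the two ends of the path at B3LYP-D3(BJ)/def2-SVP in the gas phase.

It also shows a -0.2 kcal/mol reaction energy in electronic energy between the minima at the two ends of the path at ωB97M-V/def2-TZVP//B3LYP-D3(BJ)/def2-SVP in the gas phase.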